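In `C=[C:8]1O[CH:1]1/[C:6](C)=[N:7]/C>>C=[C:8]1O[CH:1]=[C:6](C)[N:7]1C` the bond to be made is N7-C8 and the bond to be broken is C8-C1. The steps of its class are taken from two public data sets and computed anew: those in which the same pattern of bonds between the same elements forms, breaks and changes in order. The reactant `C=[C:8]1O[CH:1]1/[C:6](C)=[N:7]/C` is built on a three-membered ring of C1, C8 and one oxygen atom. C8 is a ring carbon with no hydrogen, and it carries an exocyclic methylene group through a carbon-carbon double bond. C1 carries one hydrogen and, outside the ring, the side chain that begins at C6. C6 bears a methyl group and is double-bonded to N7, and N7 bears a methyl group of its own, which makes the side chain an imine. In the reactant, N7 and C8 have no bond between them: the chain that links them runs through C6 and C1. C8 exchanges C1 for N7 as its bonding partner, and the oxygen atom stays bonded to both C1 and C8. C6-C1 rises to a double bond. N7-C6 drops to a single bond. At the saddle point the reacting atoms N7, C6, C1 and C8 form a ring of four atoms. No hydrogen atom changes its place, and neither structure carries a formal charge. The product `C=[C:8]1O[CH:1]=[C:6](C)[N:7]1C` has a new five-membered ring of the oxygen atom, C1, C6, N7 and C8, with its double bond between C1 and C6. N7 now bears three single bonds, to its methyl group, C6 and C8, and C8 now bears the oxygen atom and N7 beside its exocyclic methylene group. On geometries from B3LYP-D3(BJ)/def2-SVP throughout: electronic energies in the gas phase, with barriers from the minimum at the reactant end of the path. -0.3 kcal/mol: by so much this step's barrier moves from B3LYP/def2-SVP, 51.7 kcal/mol, to B3LYP-D3(BJ)/def2-SVP, 51.4 kcal/mol. In its class, 282 steps computed alike, the same change comes to -0.1 kcal/mol in the median and to between -0.8 kcal/mol and +0.5 kcal/mol in eight of ten: this step lies inside that span. The class's median move, -0.1 kcal/mol, is small: what counts on a next step of this class computed alike is the allowance: the barrier at B3LYP/def2-SVP with the median added came within 0.7 kcal/mol of the barrier at B3LYP-D3(BJ)/def2-SVP in eight of ten or more of these steps. For this step too the sum came within the allowance: 51.6 kcal/mol, 0.2 kcal/mol from its barrier at B3LYP-D3(BJ)/def2-SVP; taken as it is, the barrier at B3LYP/def2-SVP misses that at B3LYP-D3(BJ)/def2-SVP by 0.3 kcal/mol; this step is itself among the 282 steps counted.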